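The reactant `CC(=O)OC[CH2:5][C:8](=O)[CH:3]=[N+:2]=[N-:4]` carries a diazo group on C3, made up of N2 and N4, and C3 is bonded to the carbonyl carbon C8. On the other side of C8 sits the methylene C5, which continues through one further methylene to an acetate ester. The products are `CC(=O)OC[CH2:5][CH:3]=[C:8]=O` and `[N:2]#[N:4]`. Reading one side against the other, C3-N2 breaks, C5-C8 breaks and C5-C3 forms, so the methylene group moves from the carbonyl carbon to its neighbour while N2 and N4 leave as a molecule of their own.

The forecaster reasoned that the distant ester should leave the migration almost untouched. It reasoned that a primary alkyl carbon would be a reluctant migrating group, so that the barrier should lie toward the upper end for rearrangements of this type. The forecaster pictured a single event without a free carbene, in which departure of nitrogen and the shift of C5 would be coupled. For the reaction energy the forecaster argued that a very stable small molecule and a cumulated product would replace an energy-rich diazo unit, and it expected a strong release of energy.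

The convention comes next: unless something else is named, an energy here is an electronic energy at ωB97M-V/def2-TZVP on geometries from B3LYP-D3(BJ)/def2-SVP in the gas phase, and a barrier is counted from the reactant at its lowest located minimum. For the saddle point of this step the calculation finds a barrier in electronic energy above the reactant at its lowest located minimum at ωB97M-V/def2-TZVP//B3LYP-D3(BJ)/def2-SVP in the gas phase that comes to 33.2 kcal/mol. On the height of the barrier, the blind forecast of 30.0 kcal/mol for the barrier in electronic energy above the reactant at its lowest located minimum at ωB97M-V/def2-TZVP//B3LYP-D3(BJ)/def2-SVP in the gas phase came out 3.2 kcal/mol too low. Between the two sides lies a -34.0 kcal/mol reaction energy in electronic energy between the separate, relaxed molecules of the two sides at ωB97M-V/def2-TZVP//B3LYP-D3(BJ)/def2-SVP in the gas phase. The blind forecast of -30.0 kcal/mol for the reaction energy in electronic energy between the separate, relaxed molecules of the two sides at ωB97M-V/def2-TZVP//B3LYP-D3(BJ)/def2-SVP in the gas phase came out 4.0 kcal/mol too high.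

The same saddle point can be quoted in other kinds of energy. With the vibrational ground level included, going from electronic energy to electronic energy with zero-point energy at B3LYP-D3(BJ)/def2-SVP in the gas phase lowers the barrier, counted from the reactant at its lowest located minimum, by 4.1 kcal/mol. The next kind is the enthalpy, where the result is a barrier in enthalpy above the reactant at its lowest located minimum at ωB97M-V/def2-TZVP//B3LYP-D3(BJ)/def2-SVP in the gas phase that comes to 29.9 kcal/mol. The harmonic free energy yields a barrier in free energy (harmonic, 1 atm) above the reactant at its lowest located minimum at ωB97M-V/def2-TZVP//B3LYP-D3(BJ)/def2-SVP in the gas phase that comes to 27.4 kcal/mol. When the low modes are treated after Grimme, the step has a barrier in free energy (low modes after Grimme, 1 atm) above the reactant at its lowest located minimum at ωB97M-V/def2-TZVP//B3LYP-D3(BJ)/def2-SVP in the gas phase that comes to 27.9 kcal/mol. The standard state of a free energy for a dissolved species is a fixed reference concentration of one mole per litre in place of a reference pressure. With that state chosen, the harmonic value is a barrier in free energy (harmonic, 1 M) above the reactant at its lowest located minimum at ωB97M-V/def2-TZVP//B3LYP-D3(BJ)/def2-SVP in the gas phase that comes to 27.4 kcal/mol.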